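What the forecaster could see were the structures, the bonds that change, the level, the medium and the question put to it; what it could not see was any number of the calculation. The reaction as drawn is `[CH:6]#[N+:3][CH2-:1].C1CO[CH:2]=[CH:9]C1>>C1CO[C@H:2]2[CH2:1][N:3]=[CH:6][C@H:9]2C1`. The step drawn here, read from left to right, is a 1,3-dipolar cycloaddition of a nitrile ylide to an alkene. Partner A is `[CH:6]#[N+:3][CH2-:1]`, which bears C1, N3 and C6, and partner B is `[CH:9]1=[CH:2]OCCC1`, which bears C2 and C9.

The drawing alone can be read a good way. In partner A, N3 stands between C1, a methylene end, and C6, which carries one hydrogen. In partner B, C2 carries the ring oxygen and is joined to C9 by the double bond. Two bonds form, C6-C9 and C1-C2, and C9-C2 drops to a single bond. The triple bond of partner A becomes the carbon-nitrogen double bond of the product. The product is drawn with a five-membered ring that holds one nitrogen, fused to the six-membered ring of the ether.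

The forecaster reasoned that both pi systems would be consumed in a strongly exothermic step, and it concluded that the transition state should come early. The forecaster reasoned that the ring oxygen would push electron density onto C9, and it judged C6 to be the most electrophilic end of the dipole. It expected the decisive frontier interaction to be the donation from C9 into the empty orbital at C6. The forecaster concluded that C6-C9 should be well advanced at the transition state, and it expected C1-C2 to lag considerably. On the barrier, the forecaster assumed that partner A would pay a small distortion penalty. It reasoned that an electron-rich partner B would not suit the preference of partner A for electron-poor partners, so the barrier should rise somewhat. It expected the complex of the two partners to add a small stabilization to overcome.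

The calculation can now be taken in the same sequence of questions, beginning with geometry. The path runs to C6-C9 at 1.52 Å at the product end of the path, and the optimised saddle point has C6-C9 at 2.37 Å at the transition state. The forecast of 2.12 Å for C6-C9 turned out 0.25 Å too short. The other forming bond runs to C1-C2 at 1.55 Å at the product end of the path, and the saddle point has C1-C2 at 2.38 Å at the transition state. The forecast of 2.50 Å for C1-C2 turned out 0.12 Å too long, which counts as a hit.

How far have the bonds come at that point? Charges are IAO charges and bond orders are Wiberg bond orders in the IAO basis, at B3LYP-D3(BJ)/def2-SVP. The path has a single stage, and along the path C1-C2 and C6-C9 change together. The bond order of C6-C9 at the transition state, 0.28, and that of C1-C2, 0.28, are about the same. C6-C9 has covered 28% of the way to its product bond order at the transition state, and C1-C2 has covered 29% of the way to its product bond order. At the transition state, C1-C2 and C6-C9 are about equally far along. The forecast that C1-C2 would lag considerably behind C6-C9 does not hold. The bonds present in the partners from the start stand at a C9-C2 bond order of 1.55 at the transition state and an N3-C1 bond order of 1.40. On average the two forming bonds stand at 28% of their change in bond order. The blind forecast that the transition state would be early holds: this is an early transition state.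

Two further descriptions of the saddle point concern the electrons. Between the partners, partner A has given up 0.04 e of charge at the transition state, and partner B has taken up 0.04 e of charge at the transition state. Turning to the frontier orbitals of the two molecules, the gap from the HOMO of partner A to the LUMO of partner B at B3LYP-D3(BJ)/def2-SVP, 6.6 eV, is larger than the gap from the HOMO of partner B to the LUMO of partner A at B3LYP-D3(BJ)/def2-SVP, 5.5 eV.

Energies come next. For these, what follows is electronic energy at ωB97M-V/def2-TZVP on geometries from B3LYP-D3(BJ)/def2-SVP in the gas phase, with each barrier counted from the complex of the two partners, wherever nothing else is named. Bending each molecule into its saddle-point shape carries a cost: the electronic distortion energy of partner A at B3LYP-D3(BJ)/def2-SVP in the gas phase, 15.8 kcal/mol, is larger than that of partner B, 6.5 kcal/mol. The two distorted partners then meet with an electronic interaction energy of -11.0 kcal/mol between the two distorted partners at the transition state at B3LYP-D3(BJ)/def2-SVP in the gas phase. Across the whole step the calculation has a reaction energy of -66.7 kcal/mol in electronic energy between the minima at the two ends of the path at ωB97M-V/def2-TZVP//B3LYP-D3(BJ)/def2-SVP in the gas phase. The height of the barrier is the remaining question. Keeping the structures of the saddle point and of the minima on both sides as B3LYP-D3(BJ)/def2-SVP gave them, the barrier in electronic energy above the complex of the two partners in the gas phase is 16.0 kcal/mol at B3LYP-D3(BJ)/def2-SVP, 17.0 kcal/mol at B3LYP/6-31G(d), 14.5 kcal/mol at B3LYP-D3(BJ)/6-31G(d), 19.0 kcal/mol at ωB97X-D/def2-TZVP and 17.7 kcal/mol at ωB97M-V/def2-TZVP. The blind forecast of 11.0 kcal/mol for the barrier in electronic energy above the complex of the two partners at ωB97M-V/def2-TZVP//B3LYP-D3(BJ)/def2-SVP in the gas phase turned out 6.7 kcal/mol too low.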